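`[H]/N=[CH:4]/[C@H:8](C)[C:9](N)=[O:2]`

Four atoms carry the whole of this rearrangement: C4, C8, C9 and O2, which at the saddle point form a ring of four reacting atoms. In the reactant `[H]/N=[CH:4]/[C@H:8](C)[C:9](N)=[O:2]` the imine carbon C4 is bonded to C8, the carbon that bears the methyl group, and C8 is bonded in turn to the amide carbon C9, whose carbonyl oxygen is O2. In the product `[H]/N=[CH:4]/[O:2]/[C:9](N)=[CH:8]/C` the imine carbon sits on oxygen. The bond C4-O2 forms and the bond C8-C4 breaks. Within the same step C8-C9 rises to a double bond, and C9-O2 drops to a single bond. The formimidoyl group has thus passed from carbon to oxygen across the amide unit, and the amide has become an enol-type ether that still bears its amino group.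

The saddle point and the minima on both sides of it were optimised at B3LYP-D3(BJ)/def2-SVP in the gas phase; every other level discussed below is a single point on those geometries. Two questions are open for this case. How high is the barrier for such a four-atom shift? And by how much does the number differ when the level named beside it is another one?

A convention is needed before any energy is quoted: energies are given in electronic energy at B3LYP-D3(BJ)/def2-SVP in the gas phase, unless something else is named, and a barrier is counted from the minimum at the reactant end of the path.

The shifts are taken up ahead of the barriers themselves. For this saddle point, going from B3LYP-D3(BJ)/def2-SVP to M06-2X/def2-TZVP//B3LYP-D3(BJ)/def2-SVP, in electronic energy in the gas phase, raises the barrier, counted from the minimum at the reactant end of the path, by 1.2 kcal/mol. For the other single-point level, going from B3LYP-D3(BJ)/def2-SVP to ωB97M-V/def2-TZVP//B3LYP-D3(BJ)/def2-SVP, in electronic energy in the gas phase, moves the barrier, counted from the minimum at the reactant end of the path, by 0.9 kcal/mol, which counts as about the same.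

What these statements cover is one saddle point and three levels, and nothing is claimed here beyond that. With the shifts in hand, the barriers can be set out in the same order of levels: on the geometries optimised at B3LYP-D3(BJ)/def2-SVP, the saddle point's and those of the minima on both sides, the barrier in electronic energy above the minimum at the reactant end of the path in the gas phase comes to 73.3 kcal/mol at B3LYP-D3(BJ)/def2-SVP, 74.5 kcal/mol at M06-2X/def2-TZVP and 74.2 kcal/mol at ωB97M-V/def2-TZVP.

There remains the question of where the product end of the path lies relative to the reactant end. At the geometry's own level the calculation gives a reaction energy of 22.7 kcal/mol in electronic energy between the minima at the two ends of the path at B3LYP-D3(BJ)/def2-SVP in the gas phase. The first set of single points yields a reaction energy of 22.4 kcal/mol in electronic energy between the minima at the two ends of the path at M06-2X/def2-TZVP//B3LYP-D3(BJ)/def2-SVP in the gas phase. The remaining set of single points yields a reaction energy of 24.7 kcal/mol in electronic energy between the minima at the two ends of the path at ωB97M-V/def2-TZVP//B3LYP-D3(BJ)/def2-SVP in the gas phase.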